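`C[C:5](C)([NH2:9])[CH2:1]N.[CH2:6]=[CH2:2]`

Notes to self on this step. C5 carries two methyl groups and the amino nitrogen N9, with H9 on N9; next to C5 sits C1, a methylene end that bears a second amino group. The partner is plain ethylene, C2 and C6, with nothing on either carbon but hydrogen. The reaction as drawn: `C[C:5](C)([NH2:9])[CH2:1]N.[CH2:6]=[CH2:2]>>C[C:5](C)=[NH:9].N[CH2:1][CH2:2][CH3:6]`.

Reading the two sides against each other: C6-H9 forms and C1-C2 forms, while H9-N9 breaks and C1-C5 breaks. C5-N9 rises to a double bond and C2-C6 drops to a single bond. So H9 moves from N9 to C6, C1 moves from C5 to C2, and the reacting atoms form a ring of six atoms at the transition state.

The forecaster reasoned that the hydrogen shift and the carbon-carbon reorganization were coupled through one cyclic array, so it expected a single transition state and a path in one stage. The forecaster expected a costly transfer because the H9-N9 bond was strong, ethylene a poor acceptor and C1-C5 an ordinary saturated bond. The forecaster argued that the two methyl groups on C5 and the amino group on C1 would favour C1-C5 stretching ahead of C1-C2 formation. The forecaster concluded that the transition state would be central.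

Conventions for these notes: unless something else is named, an energy here is an electronic energy at B3LYP-D3(BJ)/def2-SVP in the gas phase, and a barrier is counted from the complex of the two partners. Likewise, by bond order is meant the Wiberg bond order in the IAO basis, by charge the IAO charge.

Follow C1-C5 and C1-C2 along the path: at 50% of the stretch of the path in which the bonds change the electronic energy at B3LYP-D3(BJ)/def2-SVP in the gas phase is 76.2 kcal/mol above the complex of the two partners, with C6-H9 at 1.80 Å (bond order 0.10), C1-C2 at 2.33 Å (0.26), H9-N9 at 1.05 Å (0.79), C1-C5 at 2.55 Å (0.39). Where does the transition state lie? The transition state comes at 59% of the stretch of the path in which the bonds change. The blind forecast that the transition state would be central holds: judged by how far the bond changes have come at the transition state, 40% on average (under 40% early, over 60% late), the transition state is central; the per cent of the stretch says where it lies on the way, which is another measure.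

On the height of that saddle point, the calculation puts a 92.7 kcal/mol barrier in electronic energy above the complex of the two partners at ωB97M-V/def2-TZVP//B3LYP-D3(BJ)/def2-SVP in the gas phase. In the calculation the same saddle point carries a 78.9 kcal/mol barrier in electronic energy above the complex of the two partners at B3LYP-D3(BJ)/def2-SVP in the gas phase. The blind forecast of 42.0 kcal/mol for the barrier in electronic energy above the complex of the two partners at B3LYP-D3(BJ)/def2-SVP in the gas phase came out 36.9 kcal/mol too low.

Do the bonds change together or one after the other? Along the path H9-N9 and C6-H9 change together. On the timing of C1-C5 and C1-C2, the blind forecast that C1-C5 would change before C1-C2 along the path has the numbers leaning in its favour: they put C1-C5 ahead, though not by enough on every measure for a firm call. As for the overall course, the forecast that the path would run in one stage holds: the path runs in one stage.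

Now to C6-H9 and H9-N9: at 74% of the stretch of the path in which the bonds change the electronic energy at B3LYP-D3(BJ)/def2-SVP in the gas phase is 56.8 kcal/mol above the complex of the two partners, with C6-H9 at 1.17 Å (bond order 0.73), C1-C2 at 2.09 Å (0.84), H9-N9 at 1.53 Å (0.19), C1-C5 at 2.71 Å (0.04). The point at 74% of that stretch is not the path's end: its energy stands 73.4 kcal/mol above the minimum at the product end of the path. The step carries a -16.6 kcal/mol reaction energy in electronic energy between the minima at the two ends of the path at B3LYP-D3(BJ)/def2-SVP in the gas phase.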